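In `[CH:8]#[N+:9][NH-:7].CC(=O)[C:3]1=[CH:2]C(=O)C=CC1=O>>CC(=O)[C@@:3]12C(=O)C=CC(=O)[C@@H:2]1[NH:7][N:9]=[CH:8]2`, the reacting alkene carbons lie in a six-membered ring: C3 bears an acetyl group and a ring carbonyl group, C2 a hydrogen and the other ring carbonyl group, while C8 and N7 of the other partner each carry one hydrogen. As drawn, from left to right, this step is a 1,3-dipolar cycloaddition of a nitrile imine to an alkene. The left-hand partner `[CH:8]#[N+:9][NH-:7]` is the parent nitrile imine: C8 is triply bonded to N9, which has a formal positive charge, and N9 is bonded to N7, which has a formal negative charge. The right-hand partner `CC(=O)[C:3]1=[CH:2]C(=O)C=CC1=O` is an acetyl-substituted para-benzoquinone, with C3-C2 as the reacting double bond. The product `CC(=O)[C@:3]12[CH:8]=[N:9][NH:7][C@H:2]1C(=O)C=CC2=O` is a single bicyclic molecule, in which a five-membered ring of C3, C2, N7, N9 and C8 shares C3-C2 with the six-membered ring. C8-C3 and N7-C2 are the new bonds. C3-C2 drops to a single bond. C8-N9, triple in the reactant, is a double bond in the product, and both formal charges are gone. In the product, all four neighbours of C3 are carbon atoms, and C2 bears N7. The geometries come from B3LYP-D3(BJ)/def2-SVP and stay the same at both levels; the comparison is of electronic energies in the gas phase; a reaction energy is the difference between the separate, relaxed molecules of the two sides. The reaction energy of this step is -59.3 kcal/mol at B3LYP-D3(BJ)/def2-SVP, -53.1 kcal/mol at B3LYP-D3(BJ)/def2-TZVP, a shift of +6.2 kcal/mol. Among the 323 steps counted for this class, the shift has a median of +6.8 kcal/mol, eight of ten from +5.8 kcal/mol to +9.1 kcal/mol; this step, one of those counted, lies inside that span. Given a further step of the class, add 6.8 kcal/mol to the value at B3LYP-D3(BJ)/def2-SVP, and the result estimates that step's reaction energy at B3LYP-D3(BJ)/def2-TZVP, with a margin of 2.3 kcal/mol, that span's farthest reach from its median; what the margin covers is the shift's spread among the counted steps, not the error of either level. Applied to this step, the rule turns -59.3 kcal/mol into -52.5 kcal/mol (plus 6.8 kcal/mol), against -53.1 kcal/mol at B3LYP-D3(BJ)/def2-TZVP; the difference, 0.6 kcal/mol, is inside the margin. B3LYP-D3(BJ)/def2-TZVP puts this step's reaction energy too high: on the same geometries ωB97M-V/def2-TZVP gives -65.4 kcal/mol.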